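Read the groups on the reacting atoms straight off the reaction as drawn: `C/[N+:8]([CH2-:4])=[CH:7]\C#N.CN(C)[CH:9]=[CH2:1]>>CN(C)[C@H:9]1[CH2:4][N:8](C)[C@H:7](C#N)[CH2:1]1`. As drawn, from left to right, this step is a 1,3-dipolar cycloaddition of an azomethine ylide to an alkene. What does the azomethine ylide `[CH2-:4]/[N+:8](C)=[CH:7]/C#N` carry? Its nitrogen, N8, has a positive formal charge and bears a methyl group. On one side of N8 stands C4, a methylene end with the negative formal charge. On the other side stands C7, joined to N8 by a double bond and bearing one hydrogen and a cyano group. And the alkene `[CH2:1]=[CH:9]N(C)C`? Its two ends differ: C1 is a methylene end, while C9 bears one hydrogen and a dimethylamino group. Which bonds must change? Two bonds form, C7-C1 and C4-C9, and C1-C9 drops to a single bond. In the ylide, the carbon-nitrogen double bond also becomes a single bond, and the formal charges are gone. What is new in the product `CN(C)[C@@H:9]1[CH2:1][C@@H:7](C#N)[N:8](C)[CH2:4]1`? You now have a five-membered ring of N8 and four carbons, in which C7 and C9 each bear one hydrogen and their own group, and C1 and C4 are ring methylenes. In this class two molecules meet at the saddle point; level, geometries and harmonic frequencies: B3LYP-D3(BJ)/def2-SVP; ideal gases, 298.15 K, 1 atm each; barriers count from the separated molecules. To the electronic barrier are added the changes in zero-point energy and thermal enthalpy and the entropy term, which is minus the temperature times the change in entropy. In electronic energy the barrier is 4.9 kcal/mol, in free energy 19.1 kcal/mol: this step's correction comes to +14.2 kcal/mol. The entropy term alone comes to +13.4 kcal/mol: at the saddle point two molecules move as one unit, and free motion has turned into vibration. Over 62 counted steps of the class: a median correction of +14.4 kcal/mol, +13.5 kcal/mol to +15.2 kcal/mol for four in five; this step's correction lies inside that range. With 14.4 kcal/mol added, the electronic barrier met the barrier in free energy within 0.9 kcal/mol in at least four of five counted steps; the same serves for a further step of the class. This step's own sum, 19.3 kcal/mol, misses the computed 19.1 kcal/mol by 0.2 kcal/mol: inside the margin.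

How often such an estimate holds was counted on some computed cases of the class; for further cases it may hold less often.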